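Start with the ring in `CO[Si](OC)(OC)[c:9]1[n:3][n:2][cH:5][n:11][n:8]1`: a trimethoxysilyl group sits on C9, C5 carries one hydrogen, and four nitrogens fill the other ring positions. The partner, `[CH:1]#[CH:4]`, has one hydrogen on each of C1 and C4. The step as drawn runs `CO[Si](OC)(OC)[c:9]1[n:3][n:2][cH:5][n:11][n:8]1.[CH:1]#[CH:4]>>CO[Si](OC)(OC)[C@@:9]12[N:3]=[N:2][C@@H:5]([N:11]=[N:8]1)[CH:4]=[CH:1]2`.

The step drawn here, read from left to right, is a Diels-Alder reaction of an azine with an alkyne.

C9-C1 and C5-C4 are the new bonds, and the product drawing has double bonds at N8-N11, N3-N2 and C1-C4.

From the structures, the forecaster expected the filled alkyne orbital to feed electrons into the empty orbital of the ring. The forecaster reasoned that the alkyne was a weak donor with a stiff triple bond, and it expected a harder climb for that. The forecaster thought the silyl group would help the ring a little, and it expected the size of that group at a forming bond to take back part of the gain. On the energy of the whole step, the forecaster reasoned that one alkyne pi bond and a weak ring stabilisation were traded for two strong sigma bonds. It expected the bicyclic cage to hand some of that back, but the step should still release energy.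

How high is the climb? Here the level is ωB97M-V/def2-TZVP//B3LYP-D3(BJ)/def2-SVP in the gas phase, energies are told in electronic energy and a barrier is measured from the separated molecules, save where something else is named. The calculation puts the saddle point at a barrier of 14.3 kcal/mol above the separated molecules, in electronic energy at ωB97M-V/def2-TZVP//B3LYP-D3(BJ)/def2-SVP in the gas phase.

The blind forecast of 22.0 kcal/mol for the barrier in electronic energy above the separated molecules at ωB97M-V/def2-TZVP//B3LYP-D3(BJ)/def2-SVP in the gas phase came out 7.7 kcal/mol too high.

Zero-point energy is the vibrational energy that a molecule keeps even at absolute zero. Counting it, the step has a barrier of 15.8 kcal/mol above the separated molecules, in electronic energy with zero-point energy at ωB97M-V/def2-TZVP//B3LYP-D3(BJ)/def2-SVP in the gas phase. Enthalpy brings a barrier of 14.4 kcal/mol above the separated molecules, in enthalpy at ωB97M-V/def2-TZVP//B3LYP-D3(BJ)/def2-SVP in the gas phase. Free energy brings a barrier of 27.4 kcal/mol above the separated molecules, in free energy (harmonic, 1 atm) at ωB97M-V/def2-TZVP//B3LYP-D3(BJ)/def2-SVP in the gas phase. With the low modes treated, the step has a barrier of 27.0 kcal/mol above the separated molecules, in free energy (low modes after Grimme, 1 atm) at ωB97M-V/def2-TZVP//B3LYP-D3(BJ)/def2-SVP in the gas phase. The standard state comes next, with a barrier of 25.5 kcal/mol above the separated molecules, in free energy (harmonic, 1 M) at ωB97M-V/def2-TZVP//B3LYP-D3(BJ)/def2-SVP in the gas phase, and then a barrier of 25.1 kcal/mol above the separated molecules, in free energy (low modes after Grimme, 1 M) at ωB97M-V/def2-TZVP//B3LYP-D3(BJ)/def2-SVP in the gas phase.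

Now keep the structures and change the method. One set of structures, the saddle point and the minima on both sides as optimised at B3LYP-D3(BJ)/def2-SVP, gives a barrier in electronic energy above the separated molecules in the gas phase of 8.5 kcal/mol at B3LYP-D3(BJ)/def2-SVP, 11.9 kcal/mol at M06-2X/6-311+G(d,p), 9.7 kcal/mol at M06-2X/6-31G(d) and 14.3 kcal/mol at ωB97M-V/def2-TZVP. From B3LYP-D3(BJ)/def2-SVP to M06-2X/6-31G(d)//B3LYP-D3(BJ)/def2-SVP the barrier, counted from the separated molecules, rises by 1.2 kcal/mol; both barriers are in electronic energy in the gas phase. With the larger basis of the same method, the comparison reads differently. From B3LYP-D3(BJ)/def2-SVP to M06-2X/6-311+G(d,p)//B3LYP-D3(BJ)/def2-SVP the barrier, counted from the separated molecules, rises by 3.4 kcal/mol; both barriers are in electronic energy in the gas phase.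

Then comes the product. The path ends with a reaction energy that comes to -36.1 kcal/mol between the minima at the two ends of the path, in electronic energy at B3LYP-D3(BJ)/def2-SVP in the gas phase. The same path has a reaction energy that comes to -37.1 kcal/mol between the minima at the two ends of the path, in electronic energy at ωB97M-V/def2-TZVP//B3LYP-D3(BJ)/def2-SVP in the gas phase. The two sides show a reaction energy that comes to -41.6 kcal/mol between the separate, relaxed molecules of the two sides, in electronic energy at ωB97M-V/def2-TZVP//B3LYP-D3(BJ)/def2-SVP in the gas phase.

The blind forecast of -32.0 kcal/mol for the reaction energy in electronic energy between the separate, relaxed molecules of the two sides at ωB97M-V/def2-TZVP//B3LYP-D3(BJ)/def2-SVP in the gas phase came out 9.6 kcal/mol too high.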